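`Fc1c(F)c(F)c([C:7]#[CH:9])c(F)c1F.C1CO[BH:5]O1`

I have to make two bonds, C7-B5 and C9-H5, and break one, B5-H5. The whole change is drawn in `Fc1c(F)c(F)c([C:7]#[CH:9])c(F)c1F.C1CO[BH:5]O1>>Fc1c(F)c(F)c([C:7](=[CH2:9])[B:5]2OCCO2)c(F)c1F`.

I read the left side. C7 and C9 share the triple bond. C7 carries the pentafluorophenyl ring, and C9 carries one hydrogen of its own. That benzene ring has six carbons, and five of them bear a fluorine. The other partner is a five-membered ring of two carbons, two oxygens and one boron. The two oxygens link the boron to a two-carbon bridge. That boron bears a single hydrogen. Those two atoms are B5 and H5.

Now the right side. C7 bears the fluorinated ring and B5. C9 bears two hydrogens, and H5 is one of them. C7 and C9 share a double bond there. B5 keeps both of its oxygens. I count hydrogens to be sure. The left side has one on C9 and one on B5. The right side has both on C9 and none on B5. C7 has none on either side.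

The step drawn here, read from left to right, is a hydroboration of an alkyne by a free monomeric borane, boron and hydrogen adding to one side over four centres.

Four atoms take part: C7, C9, B5 and H5. The fluorines and the oxygens keep their bonds as drawn. I will follow these four atoms along the path. I settle the terms now. Unless something else is named, an energy here is an electronic energy at B3LYP-D3(BJ)/def2-SVP in the gas phase and a barrier is counted from the complex of the two partners. Charges are IAO charges and bond orders are Wiberg bond orders in the IAO basis. The path has a single stage.

I look at B5 and C7, then H5 and C9, then B5 and H5. 24% of the way along the stretch of the path in which the bonds change, the electronic energy at B3LYP-D3(BJ)/def2-SVP in the gas phase lies 30.8 kcal/mol above the complex of the two partners; C7-B5 measures 2.15 Å (bond order 0.20), C9-H5 measures 2.09 Å (0.02), B5-H5 measures 1.22 Å (0.85).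

Where does the transition state lie? The transition state comes at 51% of the stretch of the path in which the bonds change.

What do C7-B5, C9-H5 and B5-H5 look like at that point? 51% of the way along the stretch of the path in which the bonds change, the electronic energy at B3LYP-D3(BJ)/def2-SVP in the gas phase lies 42.1 kcal/mol above the complex of the two partners; C7-B5 measures 1.79 Å (bond order 0.47), C9-H5 measures 1.58 Å (0.23), B5-H5 measures 1.29 Å (0.57).

How high is the climb? The calculation gives a 42.1 kcal/mol barrier in electronic energy above the complex of the two partners at B3LYP-D3(BJ)/def2-SVP in the gas phase. Beside it stands a 42.5 kcal/mol barrier in electronic energy above the complex of the two partners at ωB97M-V/def2-TZVP//B3LYP-D3(BJ)/def2-SVP in the gas phase.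

How much of the bond change is done at the transition state? The three forming and breaking bonds have made 38% of their change in bond order at the transition state, on average: by that measure (under 40% early, over 60% late) it is early; where it lies on the way, in per cent of the stretch, is another measure.

Next I check H5 between B5 and C9, and B5 on C7. 97% of the way along the stretch of the path in which the bonds change, the electronic energy at B3LYP-D3(BJ)/def2-SVP in the gas phase lies 0.5 kcal/mol above the complex of the two partners; C7-B5 measures 1.51 Å (bond order 0.87), C9-H5 measures 1.11 Å (0.91), B5-H5 measures 2.04 Å (0.03).

From the point at 97% of that stretch the energy has 45.1 kcal/mol yet to fall to the minimum at the product end of the path. The step has a reaction energy that comes to -44.6 kcal/mol in electronic energy between the minima at the two ends of the path at B3LYP-D3(BJ)/def2-SVP in the gas phase.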